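Let us put the step on the board: `CC(C)(C)[C:3]1=[CH:6][C@H:2]2O[C@@H:7]1[CH:9]=[CH:5]2>>CC(C)(C)[C:3]#[CH:6].o1[cH:2][cH:5][cH:9][cH:7]1`. C2-C6 and C7-C3 are the two bonds that break, and no bond forms between atoms that start apart. Everything else is a change of order between atoms that stay bonded. C2-C5 rises to a double bond, C9-C7 rises to a double bond, and C5-C9 drops to a single bond. C3-C6 is a double bond on the left and a triple bond on the right.

Let us read the left-hand structure slowly. C2 and C7 are the two bridgehead carbons, and the oxygen spans them. C2 is bonded to C5 and C6, while C7 is bonded to C3 and C9. The tert-butyl group stands on C3, and C6 carries a hydrogen. Each breaking bond is a single bond as drawn, running from a bridgehead to one end of the substituted double bond. C5 and C9 make up the other double bond, and each of them carries a hydrogen. On the right, the oxygen and the four carbons C2, C5, C9 and C7 make up the furan ring, and C3 and C6 leave as the alkyne, with the tert-butyl group still on C3.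

As drawn, from left to right, this step is a retro-Diels-Alder loss of an alkyne from a 7-oxanorbornadiene to a furan.

Three things are open on this board. Where along the path does the transition state lie? How high is it? And do C2-C6 and C7-C3 change together or one after the other?

We fix our terms. The level is B3LYP-D3(BJ)/def2-SVP in the gas phase and the energies are given in electronic energy, unless something else is named; a barrier is counted from the minimum at the reactant end of the path. By bond order is meant the Wiberg bond order in the IAO basis.

Now our eye goes to the two bonds that break, each joining a bridgehead to a carbon of the future alkyne. At 26% of the stretch of the path in which the bonds change the electronic energy at B3LYP-D3(BJ)/def2-SVP in the gas phase is 25.4 kcal/mol above the minimum at the reactant end of the path, with C2-C6 at 1.82 Å (bond order 0.76), C7-C3 at 1.98 Å (0.68).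

We keep walking along the path and ask where its top stands. The transition state comes at 51% of the stretch of the path in which the bonds change, and judged by how far the bond changes have come, the transition state is central.

How high is that top? The climb comes out as a barrier of 36.0 kcal/mol in electronic energy above the minimum at the reactant end of the path at B3LYP-D3(BJ)/def2-SVP in the gas phase. Beside it we set a barrier of 41.6 kcal/mol in electronic energy above the minimum at the reactant end of the path at ωB97M-V/def2-TZVP//B3LYP-D3(BJ)/def2-SVP in the gas phase.

Now for the two breaking bonds and their order. C2-C6 is half changed at 47% of the stretch of the path in which the bonds change, and C7-C3 is half changed at 42% of that stretch.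

What does the profile look like as a whole? The path runs in one stage.

Next we stop at the top of the path and look once more at the same two bonds, the ones that tie the alkyne carbons to the bridgeheads. At 51% of the stretch of the path in which the bonds change the electronic energy at B3LYP-D3(BJ)/def2-SVP in the gas phase is 36.0 kcal/mol above the minimum at the reactant end of the path, with C2-C6 at 2.09 Å (bond order 0.42), C7-C3 at 2.23 Å (0.36). At 51% of that stretch the path is not yet at its end: the energy there lies 29.2 kcal/mol above the minimum at the product end of the path. For the step the calculation gives a reaction energy in electronic energy between the minima at the two ends of the path at B3LYP-D3(BJ)/def2-SVP in the gas phase that comes to 6.8 kcal/mol.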